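Take the step as drawn, `CN(C)[C:5](COC/[CH:1]=[CH:4]/[CH:7]=[CH2:3])=[CH2:8]>>CN(C)[C@:5]12COC[C@@H:1]1[CH:4]=[CH:7][CH2:3][CH2:8]2`, and read the groups on the reacting atoms. C5 carries a dimethylamino group and is double-bonded to C8, a methylene end. From C5 a chain of carbon, oxygen and carbon runs to C1. C1 opens a run of four carbons, C1, C4, C7 and C3, drawn with double bonds at C4-C1 and C3-C7, and C3 is a methylene end as well.

As drawn, from left to right, this step is an intramolecular Diels-Alder reaction.

What has to change? Two bonds form, C3-C8 and C1-C5. C7-C4 rises to a double bond, while C3-C7, C4-C1 and C8-C5 each drop to a single bond. The product holds a five-membered ring with the oxygen in it, fused to a six-membered carbon ring. The dimethylamino group stays on C5, at the ring fusion. At the saddle point the ring fusion is trans.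

What would you forecast from these structures alone? The forecaster reasoned that the dimethylamino group would push electron density onto C8. It expected C3-C8 to form first and C1-C5 to lag at the carbon bearing nitrogen. The forecaster judged that both bonds would still form in one stage, with a single transition state and no intermediate. The forecaster reasoned that the amino group should lower the barrier and that the trans arrangement would be somewhat less favourable. It thought the transition state should be early because an electron-rich dienophile would meet an unactivated diene in a strongly exothermic step.

Now walk the path, starting from the reactant end. Unless something else is named, barriers are counted from the minimum at the reactant end of the path and given in electronic energy, in the gas phase, at B3LYP-D3(BJ)/def2-SVP, and the bond orders are of Wiberg's kind, in the IAO basis.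

Where does the transition state lie? The transition state lies at 37% of the stretch of the path in which the bonds change. Look at C3-C8 and C1-C5 there: 37% into the stretch of the path in which the bonds change, the electronic energy at B3LYP-D3(BJ)/def2-SVP in the gas phase stands at 20.0 kcal/mol above the minimum at the reactant end of the path; C3-C8 is 2.05 Å long (bond order 0.53), C1-C5 is 2.52 Å long (0.18).

How high is the climb? The calculation gives a barrier of 25.6 kcal/mol in electronic energy above the minimum at the reactant end of the path at ωB97M-V/def2-TZVP//B3LYP-D3(BJ)/def2-SVP in the gas phase. Beside that value the path itself has a barrier of 20.0 kcal/mol in electronic energy above the minimum at the reactant end of the path at B3LYP-D3(BJ)/def2-SVP in the gas phase. The blind forecast of 26.0 kcal/mol for the barrier in electronic energy above the minimum at the reactant end of the path at B3LYP-D3(BJ)/def2-SVP in the gas phase lies 6.0 kcal/mol over the calculated value.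

Do the two bonds change together or one after the other? The blind forecast that C3-C8 would change before C1-C5 along the path holds: along the path C3-C8 changes before C1-C5. For the two new bonds, C3-C8 is half changed at 36% of the stretch of the path in which the bonds change, and C1-C5 is half changed at 67% of that stretch. As for the number of stages, the blind forecast that the path would run in one stage holds: along the path the bonds change in one stage. The blind forecast that the transition state would be early holds: judged by how far the bond changes have come at the transition state, 36% on average (under 40% early, over 60% late), the transition state is early; the per cent of the stretch says where it lies on the way, which is another measure.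

Look once more at C1-C5 and C3-C8: 99% into the stretch of the path in which the bonds change, the electronic energy at B3LYP-D3(BJ)/def2-SVP in the gas phase stands at 8.2 kcal/mol below the minimum at the reactant end of the path; C3-C8 is 1.58 Å long (bond order 0.98), C1-C5 is 1.66 Å long (0.85). At 99% of that stretch the path is not yet at its end: the energy there lies 9.1 kcal/mol above the minimum at the product end of the path. The step has a reaction energy of -17.3 kcal/mol in electronic energy between the minima at the two ends of the path at B3LYP-D3(BJ)/def2-SVP in the gas phase.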